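Both reactants, `CS[C:2](=[S:5])[O:9][C@@H:7](C)[CH2:6]CCOC(C)=O` for the acetoxymethyl member and `CCC(=O)C[CH2:6][C@H:7](C)[O:9][C:2](SC)=[S:5]` for the propanoyl member, hold the same atoms around the reaction: O9 joins the thiocarbonyl carbon C2 to C7, C7 bears a methyl group, and the neighbouring methylene carbon C6 bears H6. The step as drawn for the first of them is `CS[C:2](=[S:5])[O:9][C@@H:7](C)[CH2:6]CCOC(C)=O>>CS[C:2]([SH:5])=[O:9].CC(=O)OCC/[CH:6]=[CH:7]\C`. H6-S5 forms, and H6-C6 and C7-O9 break, with the reacting atoms in a ring of six atoms at the transition state. C6-C7 rises to a double bond, O9-C2 rises to a double bond and C2-S5 drops to a single bond.

The one change stands further off. C6 carries a methylene in both members, and that methylene bears the acetoxymethyl group in one and the propanoyl group in the other. The varied group sits on no atom that gains or loses a bond, and next to none. One methylene stands between C6 and the ketone carbonyl of the propanoyl member; two stand between C6 and the ester oxygen of the acetoxymethyl member.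

The forecaster reasoned that the migrating hydrogen would carry proton-like character. An electron-withdrawing group near C6 should then make that hydrogen easier to move. The forecaster judged that the ketone would pull harder than the acetate ester. The forecaster concluded that the propanoyl member would have the lower barrier, by a gap that would reflect this closer pull.

Unless something else is named, barriers are counted from the reactant at its lowest located minimum and given in electronic energy, in the gas phase, at ωB97M-V/def2-TZVP//B3LYP-D3(BJ)/def2-SVP. The blind forecast that the propanoyl member would have the lower barrier does not hold: the barrier in electronic energy above the reactant at its lowest located minimum at ωB97M-V/def2-TZVP//B3LYP-D3(BJ)/def2-SVP in the gas phase for the acetoxymethyl member, 42.0 kcal/mol, is lower than that for the propanoyl member, 43.4 kcal/mol. For the size of the gap, the blind forecast of 1.2 kcal/mol for the gap by which the propanoyl member would lie below the other, both barriers taken in electronic energy above the reactant at its lowest located minimum at ωB97M-V/def2-TZVP//B3LYP-D3(BJ)/def2-SVP in the gas phase, came out 2.6 kcal/mol too large. Stated from one member to the other, the barrier in electronic energy above the reactant at its lowest located minimum at ωB97M-V/def2-TZVP//B3LYP-D3(BJ)/def2-SVP in the gas phase of the propanoyl member lies 1.4 kcal/mol above that of the acetoxymethyl member.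

The transition states come next, bond by bond. The bond orders are of Wiberg's kind, in the IAO basis, at B3LYP-D3(BJ)/def2-SVP. The varied group stands beyond C6, and the bond to ask about now is H6-C6. Here at the transition state of the acetoxymethyl member, H6-C6 is less advanced than C7-O9, and C7-O9 is further along than H6-C6 at the transition state of the propanoyl member. At the sulfur end of the ring, at the transition state of the acetoxymethyl member, H6-S5 is less advanced than C7-O9, and at the transition state of the propanoyl member, H6-S5 is less advanced than C7-O9. Setting the two saddle points side by side, the two members are about the same in the H6-S5 distance, the H6-C6 distance, the C7-O9 distance, the mean share of their change in bond order that the three forming and breaking bonds have made and the synchronicity, all at the transition state. As for its place along the path, the transition state is central in both members.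

Where the step ends is the remaining question for the two members, and there the reaction energy in electronic energy between the separate, relaxed molecules of the two sides at ωB97M-V/def2-TZVP//B3LYP-D3(BJ)/def2-SVP in the gas phase for the propanoyl member, 17.5 kcal/mol, is higher than that for the acetoxymethyl member, 15.2 kcal/mol. One further pair of barriers closes the comparison: the barrier in electronic energy above the reactant at its lowest located minimum at B3LYP-D3(BJ)/def2-SVP in the gas phase for the acetoxymethyl member, 36.7 kcal/mol, is lower than that for the propanoyl member, 38.0 kcal/mol.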